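Reacting atoms and what sits on them, straight off the drawing: `CCOc1ccc(-[c:8]2[n:3][n:1][n:6](C)[n:2]2)cc1>>CCOc1ccc([C:8]#[N+:2][N-:6]C)cc1.[N:3]#[N:1]`. The step drawn here, read from left to right, is a loss of dinitrogen from a 2,5-disubstituted tetrazole to a nitrile imine.

The reactant is a tetrazole, a five-membered ring of one carbon and four nitrogens, joined through its carbon to a benzene ring. All five ring atoms carry labels. Going round: C8, N3, N1, N6, N2, and back to C8. C8 bears the aryl group, a benzene ring with an ethoxy group para to the attachment. N6 bears a methyl group. N3, N1 and N2 bear no substituent and no hydrogen. C8 is flanked by N3 and N2; N6 is flanked by N1 and N2. So the two substituted ring atoms are separated on one side by N2 alone and on the other by the pair N3 and N1. The reactant is drawn with no formal charges. The ethoxy group and the benzene ring lie outside the labelled atoms, and nothing changes there as drawn.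

Two ring bonds break: C8-N3 and N6-N1. These two cuts lift out the pair N3 and N1, and no bond forms between atoms that were not already bonded. That pair leaves as `[N:3]#[N:1]`, with N1-N3 drawn as a triple bond. The other product, `CCOc1ccc([C:8]#[N+:2][N-:6]C)cc1`, is an open chain where the ring was: C8-N2 is drawn as a triple bond, N2 carries a formal plus charge, and N6 carries a formal minus charge and keeps its methyl group.

The geometries come from B3LYP-D3(BJ)/def2-SVP; the barriers, electronic energies in the gas phase, count from the reactant at its lowest located minimum. From M06-2X/def2-TZVP to ωB97M-V/def2-TZVP this step's barrier goes from 50.3 kcal/mol to 51.3 kcal/mol: by +1.0 kcal/mol. For that change the class's median is +1.3 kcal/mol over 171 steps computed alike; eight of ten lie between +0.7 kcal/mol and +1.8 kcal/mol; this step lies inside that span. What to allow for on a next step of this class computed alike: 0.6 kcal/mol around the barrier at M06-2X/def2-TZVP with the class's median added, as in eight of ten or more of these steps. On this step itself 50.3 kcal/mol with the median added gives 51.6 kcal/mol, 0.3 kcal/mol from the 51.3 kcal/mol at ωB97M-V/def2-TZVP: within that allowance; without the median added the miss is 1.0 kcal/mol; this step is one of the 171 steps counted.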